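`CC(=O)[CH:3]=[N+:5]=[N-:6].Brc1ccc(C[C:9]#[CH:7])cc1`

Two bonds have to be made: C3-C7 and N6-C9. No bond has to be broken outright. I write the reaction down so that I can check each atom: `CC(=O)[CH:3]=[N+:5]=[N-:6].Brc1ccc(C[C:9]#[CH:7])cc1>>CC(=O)[C@@H:3]1[N:5]=[N:6][C:9](Cc2ccc(Br)cc2)=[CH:7]1`. The step drawn here, read from left to right, is a 1,3-dipolar cycloaddition of a diazo compound to an alkyne.

I read the left partner now. C3 carries one hydrogen and the acetyl group, and it is joined to N5. N5 is joined to N6. N5 bears the formal plus charge and N6 bears the formal minus charge. Then the right partner. C7 is the alkyne carbon with the hydrogen. C9 is the other alkyne carbon, and it carries the methylene group that leads to the bromophenyl ring.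

Now the right-hand side of the drawing. C3 has a new bond to C7, and N6 has a new bond to C9. So C3, N5, N6, C9 and C7 make a drawn ring of five atoms. The formal charges are gone. C3 holds four single bonds: to hydrogen, to the acetyl carbon, to N5 and to C7. C3-N5 is drawn double on the left and single on the right. C7-C9 is drawn triple on the left and double on the right. N5-N6 is drawn double on both sides.

That settles the drawing, and I turn to the path. Here the level is B3LYP-D3(BJ)/def2-SVP in the gas phase, energies are told in electronic energy and a barrier is measured from the complex of the two partners, save where something else is named. Bond orders are Wiberg bond orders in the IAO basis.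

The atoms to watch are C3 and C7, then N6 and C9. On the computed path, the point at 4% of the stretch of the path in which the bonds change has an electronic energy at B3LYP-D3(BJ)/def2-SVP in the gas phase of 13.0 kcal/mol above the complex of the two partners, with 2.52 Å for C3-C7 (bond order 0.07), 2.55 Å for N6-C9 (0.06).

Where does the transition state lie? The transition state lies at 32% of the stretch of the path in which the bonds change.

How high is it? In the calculation, the climb comes to a 21.4 kcal/mol barrier at B3LYP-D3(BJ)/def2-SVP in the gas phase, in electronic energy, above the complex of the two partners. Right beside it stands a 23.5 kcal/mol barrier at ωB97M-V/def2-TZVP//B3LYP-D3(BJ)/def2-SVP in the gas phase, in electronic energy, above the complex of the two partners.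

How far have the bond changes come there? Judged by how far the bond changes have come at the transition state, 28% on average (under 40% early, over 60% late), the transition state is early; the per cent of the stretch says where it lies on the way, which is another measure. The path has a single stage.

I return to the pairs C3 with C7 and N6 with C9. On the same path, the point at 98% of the stretch of the path in which the bonds change has an electronic energy at B3LYP-D3(BJ)/def2-SVP in the gas phase of 33.8 kcal/mol below the complex of the two partners, with 1.53 Å for C3-C7 (bond order 0.99), 1.56 Å for N6-C9 (0.99). At 98% of that stretch the path is not yet at its end: the energy there lies 6.5 kcal/mol above the minimum at the product end of the path. The calculation gives a -40.3 kcal/mol reaction energy at B3LYP-D3(BJ)/def2-SVP in the gas phase, in electronic energy, between the minima at the two ends of the path.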